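`C[c:3]1[n:2][n:9][cH:10][n:11][n:6]1.[CH2:4]=[CH2:7]>>C[C@@:3]12[N:2]=[N:9][C@@H:10]([N:11]=[N:6]1)[CH2:7][CH2:4]2`

`C[c:3]1[n:2][n:9][cH:10][n:11][n:6]1.CC(C)(C)[CH:4]=[CH2:7]>>CC(C)(C)[C@H:4]1[C@:3]2(C)[N:2]=[N:9][C@@H:10]([N:11]=[N:6]2)[CH2:7]1`

Taken from left to right as drawn, each of the two reactions is a Diels-Alder reaction of an azine with an alkene or allene.

A single group separates the two structures: on the alkene carbon C4, the hydrogen member carries a hydrogen atom and the tert-butyl member a tert-butyl group. The left-hand side of each reaction holds two molecules. One is the azine, the same in both members, a six-membered ring of C3, N2, N9, C10, N11 and N6 with a methyl group on C3. The other is the alkene with its double bond C4-C7: ethene in the hydrogen member, and in the tert-butyl member an alkene with a methylene end at C7. The right-hand side of each reaction is one molecule, a bicycle in which three two-atom bridges join C3 and C10: N2-N9, N6-N11 and C4-C7. Two bonds form, C3-C4 and C10-C7. C4-C7 drops to a single bond. The ring bonds C3-N2, C3-N6, N9-C10 and N11-C10 drop to single bonds, and N2-N9 and N6-N11 rise to double bonds. As drawn, every pair of atoms bonded on the left-hand side remains bonded on the right-hand side. On the left-hand side the changed group sits on C4, an atom whose bonds change; on the right-hand side it sits on C4 in the carbon bridge, with C3 and C7 as ring neighbours.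

Which member has the lower, that is the more negative, reaction energy is said only for differences above 1.0 kcal/mol; the structures of reactants and products were optimised once, at B3LYP-D3(BJ)/def2-SVP, and both levels use them; both reaction energies are defined alike: the difference between the separate, relaxed molecules of the two sides, with the left-hand side subtracted; the four reaction energies are electronic energies, computed for the gas phase.

At B3LYP-D3(BJ)/def2-SVP, -24.9 kcal/mol is computed as the reaction energy of the hydrogen member, -19.2 kcal/mol as that of the tert-butyl member; the hydrogen member's reaction energy is the lower of the two, by 5.7 kcal/mol.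

The hydrogen member's reaction energy at B3LYP-D3(BJ)/def2-TZVP amounts to -20.2 kcal/mol, the tert-butyl member's to -13.3 kcal/mol: a difference of 6.9 kcal/mol, and the hydrogen member lies lower.

Subtracting the hydrogen member's reaction energy from the tert-butyl member's gives the energy of a formal exchange: the tert-butyl member's reaction forwards, the hydrogen member's backwards.

The hydrogen member's reaction energy shifts by +4.7 kcal/mol between B3LYP-D3(BJ)/def2-SVP and B3LYP-D3(BJ)/def2-TZVP; the tert-butyl member's shifts by +5.9 kcal/mol; that takes the difference from +5.7 kcal/mol to +6.9 kcal/mol: a change of 1.2 kcal/mol.

In this class, where 319 pairs of 277 reactions are counted, one reaction energy shifts by 5.9 kcal/mol and a pair's difference by 0.6 kcal/mol (median sizes); in eight pairs out of ten the difference changes by 1.2 kcal/mol at most; ranking is possible at B3LYP-D3(BJ)/def2-SVP for 233 pairs: at B3LYP-D3(BJ)/def2-TZVP the ranking comes out the same in 206, opposite in none, too close to call in 27; this pair was itself counted for the class.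

For one more pair from the class, no correction is applied: the difference at B3LYP-D3(BJ)/def2-SVP is taken over at B3LYP-D3(BJ)/def2-TZVP, and eight times out of ten that misses by 1.2 kcal/mol or less; the lower member stays the lower in 206 of 233 pairs that can be ranked; single reaction energies are shifted at least twice as much, 5.9 kcal/mol against 0.6 kcal/mol in the median; the counts compare one setting with the other and give no verdict on either level.

For this pair the rule is off by 1.2 kcal/mol, a miss within the 1.2 kcal/mol that covers eight pairs in ten; at B3LYP-D3(BJ)/def2-SVP as at B3LYP-D3(BJ)/def2-TZVP, the lower reaction energy belongs to the hydrogen member.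

How often such an estimate holds was counted on some computed cases of the class; for further cases it may hold less often.

B3LYP-D3(BJ)/def2-TZVP puts the reaction energies too high: on the same geometries ωB97M-V/def2-TZVP gives -27.8 kcal/mol for the hydrogen member and -22.2 kcal/mol for the tert-butyl member.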